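Put yourself where the forecaster stood. It could see the structures, the two bonds that change, the level, the medium and the question asked; it could see no number from the calculation. Here is the reaction as drawn: `S=c1n2c([n:3]cn1C)nc(n2)-c1ccc(cc1)Br.[CH3:8][Br:2]>>[CH3:8][n+:3]1c2n(nc(n2)-c2ccc(cc2)Br)c(n(c1)C)=S.[Br-:2]`. The change drawn is a substitution of halide by a pyridine-type ring nitrogen.

What can you read off the drawing? On the left stand two neutral molecules, the substrate and bromomethane. On the right stand a ring cation with a new methyl group on N3 and a bromide anion. N3-C8 forms and C8-Br2 breaks. The bromine on the phenyl ring stays untouched in the drawing.

So what would a forecaster make of this? The forecaster reasoned that two neutral partners become a cation and an anion, and that only the attraction within the developing ion pair would stabilise that separation. The forecaster judged N3 a poor nucleophile in an electron-poor ring system. That should raise the barrier a little above that of a simple pyridine. The forecaster argued that the large polarisable framework should offset part of this rise.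

And the geometry? The forecaster pictured a late transition state with a substantially stretched C8-Br2. The forecaster expected N3-C8 to be fairly advanced there. A weak nucleophile should push the transition state later still, with a long C8-Br2.

Now turn to the calculation. Both geometries and energies were taken from a neural network potential named OrbMol v2. Barriers start from the complex of both partners, in gas-phase electronic energy, unless said otherwise.

How high does the barrier lie? The calculation shows a barrier of 39.8 kcal/mol. The blind forecast of 27.0 kcal/mol for the barrier proved 12.8 kcal/mol too low. The path was followed from one starting conformer.

Next come the bonds themselves. Wiberg bond orders and charges are from GFN2-xTB. What do you see at the saddle point? You read N3-C8 with a bond order of 0.50 at the transition state, beside C8-Br2 with a bond order of 0.41.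

Where does the new bond stand in distance? The product has an N3-C8 separation of 1.47 Å at the product end, and the saddle point has N3-C8 measuring 1.82 Å at the transition state. The forecast of 2.00 Å for N3-C8 turned out 0.18 Å too long.

And the bond to bromine? The reactant has C8-Br2 measuring 1.94 Å in the path's first minimum, and the saddle point has C8-Br2 at 2.58 Å at the saddle. The guess of 2.48 Å for C8-Br2 ended up 0.10 Å too short. The potential approximates ωB97M-V/def2-TZVPD.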